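The bonds that have to be made and broken can all be read from the labels of this reaction: `C[S@:3](=[O:1])[CH2:6][CH2:4]c1ccc(OC(F)(F)F)cc1>>C[S:3][OH:1].FC(F)(F)Oc1ccc([CH:4]=[CH2:6])cc1`. As drawn, from left to right, this step is a sulfoxide syn elimination. The reactant, `C[S@:3](=[O:1])[CH2:6][CH2:4]c1ccc(OC(F)(F)F)cc1`, is a sulfoxide. Its sulfur, S3, carries a methyl group, the oxygen O1 drawn with a double bond, and the methylene carbon C6, and the drawing marks S3 as a stereocentre. C6 is joined to a second methylene carbon, C4. C4 carries H4, one further hydrogen and a benzene ring, and this places C4 at the benzylic position. The ring bears a trifluoromethoxy group para to C4. C6 carries only its two hydrogens beside S3 and C4, so the one substituent on the two-carbon chain beyond sulfur is the aryl ring on C4.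

One bond forms, H4-O1, and two bonds break, H4-C4 and C6-S3. The hydrogen H4 passes from carbon to the sulfoxide oxygen, and the chain parts from sulfur. C4-C6 rises to a double bond, and S3-O1 drops to a single bond. One molecule gives two. The sulfur fragment, `C[S:3][OH:1]`, is new in that O1 now bears the former H4, and S3 is left with the methyl group and O1. The other product, `[CH2:6]=[CH:4]c1ccc(OC(F)(F)F)cc1`, has the new double bond between C4 and C6, with C4 bearing the ring and one hydrogen, and C6 a terminal methylene.

Gas phase, electronic energies, barriers from the reactant at its lowest located minimum; the geometries come from B3LYP-D3(BJ)/def2-SVP. The barrier of this step: 23.3 kcal/mol at B3LYP/def2-SVP; 23.7 kcal/mol at B3LYP-D3(BJ)/def2-SVP; the move, +0.4 kcal/mol. Over 35 steps of the class, computed alike, that change has a median of +0.7 kcal/mol; its middle eight tenths run from -0.3 kcal/mol to +1.2 kcal/mol: this step lies inside that span. The barrier at B3LYP/def2-SVP with the class's median added came within 1.0 kcal/mol of the barrier at B3LYP-D3(BJ)/def2-SVP in eight of ten or more of these steps: allow for as much on a next step of the class. On this step itself 23.3 kcal/mol with the median added gives 24.0 kcal/mol, 0.3 kcal/mol from the 23.7 kcal/mol at B3LYP-D3(BJ)/def2-SVP: within that allowance; without the median added the miss is 0.4 kcal/mol; this step is one of the 35 steps counted. B3LYP-D3(BJ)/def2-SVP puts this step's barrier too low: on the same geometries ωB97M-V/def2-TZVP gives 34.8 kcal/mol.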